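Begin with the ring of atoms in which the bonds of this step change, a ring of four at the saddle point, and take the reaction as drawn: `NC(N)=C(N)[C:3](N)=[O:9].[H][H]>>NC(N)=C(N)[CH:3](N)[OH:9]`. The class of this step gathers steps that start from two molecules, drawn from a public data set and recomputed at one level, in each of which, as here, a carbon-hydrogen bond forms, a hydrogen-oxygen bond forms, a hydrogen-hydrogen bond breaks and a carbon-oxygen double bond becomes a single bond. Of a structure only the changing bonds, and which of them have an atom in common, decide on membership; 9 non-hydrogen atoms is the largest member's size. What are the two molecules? One is an amide: C3 carries O9 by a double bond, an amino group by a single bond, and a third bond to a carbon of a carbon-carbon double bond. That carbon bears one amino group and its partner bears two. The other molecule is molecular hydrogen, Ha joined to Hb and to nothing else. Which atoms make up the ring, then? You read them off as C3, O9, Ha and Hb, in that order, with Hb closing it onto C3. And which bonds change in it? Ha-Hb breaks, C3-Hb forms, O9-Ha forms, and C3-O9 drops to a single bond. What is new in the product? C3 now bears Hb beside O9 and its amino group, and O9 is the oxygen of a hydroxyl group, bearing Ha. One level throughout, B3LYP-D3(BJ)/def2-SVP, gas phase, geometries and harmonic frequencies included; in this class two molecules meet at the saddle point; each barrier is taken from the separated molecules. The energy that vibrations keep at absolute zero, the zero-point energy, differs between starting point and saddle point: that difference is added to the electronic barrier. This step's barrier: 62.2 kcal/mol in electronic energy, 64.3 kcal/mol with zero-point energy; the correction is +2.1 kcal/mol. In the 44 steps counted for this class the median correction is +1.8 kcal/mol, four in five from +1.1 kcal/mol to +3.0 kcal/mol; this step's correction lies inside that range. To estimate a further step of this class, add 1.8 kcal/mol to its electronic barrier and expect to be within 1.2 kcal/mol, as for at least four in five counted steps. For this step the sum is 64.0 kcal/mol, the computed barrier 64.3 kcal/mol: a gap of 0.3 kcal/mol, inside the margin.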